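Start with the groups next to the reacting atoms, as drawn: `CC(=O)[N-:4][N+:2](C)=[CH2:3].C[Se][CH:5]=[CH2:1]>>C[Se][C@H:5]1[N:4](C(C)=O)[N:2](C)[CH2:3][CH2:1]1`. The step drawn here, read from left to right, is a 1,3-dipolar cycloaddition of an azomethine imine to an alkene.

In the azomethine imine, N4 carries the negative charge and an acetyl group, bonded through the carbonyl carbon. N4 is bonded to N2, which carries the positive charge and a methyl group. N2 is double-bonded to C3, a methylene end. In the alkene, C5 bears a methylseleno group and one hydrogen, and its double bond runs to C1, a second methylene end. Two bonds form: C3-C1 forms between the two methylene ends, and N4-C5 forms between the acetyl-bearing nitrogen and the carbon bearing selenium. C3-N2 drops to a single bond, and C1-C5 drops to a single bond. N4 and N2 carry no formal charge in the product `C[Se][C@@H:5]1[CH2:1][CH2:3][N:2](C)[N:4]1C(C)=O`, a five-membered ring in which C5 is a stereocentre. The transition state has the endo shape, with methylseleno as the reference group.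

Barriers are heights above the separated molecules; one level serves throughout, B3LYP-D3(BJ)/def2-SVP, and the energies are electronic; every structure stays as optimised in the gas phase; a solvent model changes the energy alone. This step's barrier stands at 3.9 kcal/mol in the gas phase and at 5.5 kcal/mol in a conductor-like polarizable continuum model of toluene; the shift with the change of medium is +1.6 kcal/mol. Taking the 222 counted steps of the class together, the shifts centre on a median of +1.6 kcal/mol, with eight of ten inside +0.8 kcal/mol to +2.6 kcal/mol; this step, itself counted, lies within that span. When a further step of the class is taken up, to get the barrier in the conductor-like model of toluene, add 1.6 kcal/mol to the one in the gas phase; the margin on that is 1.0 kcal/mol, the span's greatest distance from the median; the margin tells how well the one medium's barrier can stand in for the other's, nothing on the continuum model's accuracy; more than half of the median shift is margin here (1.0 kcal/mol of 1.6 kcal/mol): the direction carries to a further step, the size much less so. Put to this step, the rule gives 3.9 kcal/mol plus 1.6 kcal/mol, or 5.5 kcal/mol: to the tenth the barrier computed in the conductor-like model of toluene; the barrier in the gas phase, left as it is, lies 1.6 kcal/mol from the value computed in the conductor-like model of toluene.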